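The ring of atoms in which the bonds change, in the reaction `C=CC[N+:4](=[CH2:5])[O-:9].c1cncc([C:7]#[CH:3])c1>>C=CC[N:4]1[CH2:5][C:7](c2cccnc2)=[CH:3][O:9]1`, holds five atoms at the saddle point: N4, C5 and O9 from one molecule, C7 and C3 from the other. The step drawn here, read from left to right, is a 1,3-dipolar cycloaddition of a nitrone to an alkyne.

The nitrone `C=CC[N+:4](=[CH2:5])[O-:9]` supplies three of these atoms. N4 carries a formal positive charge, a double bond to the methylene carbon C5, a single bond to O9 and an allyl group, attached through its methylene carbon. O9 carries the formal negative charge and has no other bond. C5 bears two hydrogens. The allyl group ends in a carbon-carbon double bond of its own, which stands unchanged on both sides of the arrow.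

The alkyne `[CH:3]#[C:7]c1cccnc1` supplies the other two. C7 and C3 are joined by a triple bond. C7, the internal carbon, bears a pyridine ring, attached at the position meta to the ring nitrogen. C3, the terminal carbon, bears one hydrogen.

Two bonds form, and each joins one molecule to the other: C5-C7 links the methylene carbon of the nitrone to the internal alkyne carbon, and O9-C3 links the oxygen to the terminal alkyne carbon. As drawn, C5-N4 drops to a single bond, and C7-C3 is a double bond on the right of the arrow.

The product `C=CC[N:4]1[CH2:5][C:7](c2cccnc2)=[CH:3][O:9]1` carries no formal charges. New in it is a five-membered ring of one oxygen, one nitrogen and three carbons. In this ring N4 bears the allyl group, C5 keeps its two hydrogens, C7 keeps the pyridine ring and C3 keeps its hydrogen.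

In this class two molecules meet at the saddle point; level, geometries and harmonic frequencies: B3LYP-D3(BJ)/def2-SVP, gas phase; both barriers count from the separated molecules. The energy that vibrations keep at absolute zero, the zero-point energy, differs between starting point and saddle point: that difference is added. A correction of +1.2 kcal/mol leads from 8.0 kcal/mol in electronic energy to 9.2 kcal/mol with zero-point energy. Four in five of 203 counted reactions of the class show a correction from +0.8 kcal/mol to +1.4 kcal/mol, median +1.1 kcal/mol. What to try on a further reaction of the class: add 1.1 kcal/mol, allow a margin of 0.3 kcal/mol; at least four cases in five stayed inside that. Here: 9.1 kcal/mol by the sum, 9.2 kcal/mol by the calculation: 0.1 kcal/mol apart, inside the margin.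

How often such an estimate holds was counted on some computed cases of the class; for further cases it may hold less often.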